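Each alkene carbon of one molecule carries an amino group and a hydrogen, and the reacting nitrogen of the other carries two methyl groups and an amino group: `C[N:7](N)[CH3:9].N/[CH:1]=[CH:5]\N>>C[N:7](N)[CH:5](N)[CH:1](N)[CH3:9]`. Sorted by what happens to the bonds, this step stands with steps that start from two molecules, from a public data set, recomputed at one level, in which likewise a carbon-carbon bond forms, a carbon-nitrogen bond forms, a carbon-nitrogen bond breaks and a carbon-carbon double bond becomes a single bond. Of a structure only the changing bonds, and which of them have an atom in common, decide on membership; 10 non-hydrogen atoms is the largest member's size. The reactant `C[N:7]([CH3:9])N` is a hydrazine whose substituted nitrogen, N7, is the reacting one, and C9 is one of its two methyl carbons. The reactant `N/[CH:1]=[CH:5]\N` is a diamine, with C1 and C5 joined by the double bond and its two amino groups on the same side of that bond as drawn. Both molecules are neutral as drawn, and neither carries a formal charge. C1 and C5 bear the same groups in the drawing, so the reactant itself makes no distinction between them: the label C1 simply goes to the carbon that receives C9. The C9-N7 bond breaks. The C9-C1 bond forms at one alkene carbon, and the N7-C5 bond forms at the other. C5-C1 drops to a single bond. At the saddle point the reacting atoms N7, C9, C1 and C5 form a ring of four atoms. In the product `[CH3:9][CH:1](N)[CH:5](N)[N:7](C)N`, C1 bears the methyl group of C9, an amino group and a hydrogen; C5 bears N7, an amino group and a hydrogen; N7 bears its remaining methyl group, its amino group and C5. In this class two molecules meet at the saddle point; level, geometries and harmonic frequencies: B3LYP-D3(BJ)/def2-SVP; ideal gases, 298.15 K, 1 atm each; barriers count from the separated molecules. Three terms lead from the electronic barrier to the free energy of activation: zero-point energy, thermal enthalpy, and minus the temperature times the entropy, each as a change. For this step the calculation gives 75.9 kcal/mol in electronic energy and 88.3 kcal/mol in free energy: its correction is +12.4 kcal/mol. By itself the entropy term is +13.6 kcal/mol: two molecules that moved freely are one unit at the saddle point, and that motion is now vibration. +14.1 kcal/mol is the median correction over 210 of the class's steps, and +12.6 kcal/mol to +15.5 kcal/mol holds four in five of them; the step told here lies under that range. An estimate for a further step of the class: its electronic barrier and 14.1 kcal/mol on top, give or take 1.5 kcal/mol; at least four counted steps in five bear that out. This step's own sum, 90.0 kcal/mol, misses the computed 88.3 kcal/mol by 1.7 kcal/mol: outside the margin.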